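`COC(=O)C[N+:7](=[CH2:6])[O-:9].N#CC[CH:5]=[CH2:2]>>COC(=O)C[N:7]1[CH2:6][CH2:2][C@H:5](CC#N)[O:9]1`

`CC[N+:7](=[CH2:6])[O-:9].N#CC[CH:5]=[CH2:2]>>CC[N:7]1[CH2:6][CH2:2][C@H:5](CC#N)[O:9]1`

The two reactions shown share their class: either one, taken from left to right as drawn, is a 1,3-dipolar cycloaddition of a nitrone to an alkene.

Both reactions take the same alkene, in which C5 carries a cyanomethyl group and C2 is the terminal methylene carbon. Both also take a nitrone whose N7 is double-bonded to the methylene carbon C6 and single-bonded to O9, with a positive formal charge on N7 and a negative one on O9. On the left-hand side of each reaction stand these two separate molecules; on the right-hand side stands one molecule, built on a five-membered ring of N7, C6, C2, C5 and O9. That ring has two bonds that the left-hand side lacks: the new bond C6-C2 and the new bond O9-C5. C6-N7 drops to a single bond, C2-C5 drops to a single bond, and the formal charges on N7 and O9 are gone. The one changed group stands on N7, an atom whose bonds change, on both sides: on the nitrone nitrogen at the left, on the ring nitrogen at the right. It is a (methoxycarbonyl)methyl group in the (methoxycarbonyl)methyl member and an ethyl group in the ethyl member. In each, a methylene carbon is bound to N7, and the part that differs, the ester group in one and the methyl end in the other, stands on that methylene carbon, one carbon away from N7.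

What is compared throughout is the electronic reaction energy in the gas phase; a difference of 1.0 kcal/mol or less is too close to call; above that, the lower reaction energy is the more negative or less positive one; a reaction energy is, for both members, the difference between the separate, relaxed molecules of the two sides, left-hand side subtracted from right-hand side; the same structures, those optimised at B3LYP-D3(BJ)/def2-SVP, are used at both levels.

At B3LYP/def2-SVP, -30.8 kcal/mol is computed as the reaction energy of the (methoxycarbonyl)methyl member, -26.8 kcal/mol as that of the ethyl member: the (methoxycarbonyl)methyl member is lower in reaction energy by 4.0 kcal/mol.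

For the reaction energy at B3LYP-D3(BJ)/def2-SVP the calculation returns -37.2 kcal/mol for the (methoxycarbonyl)methyl member and -33.5 kcal/mol for the ethyl member; the two differ by 3.7 kcal/mol, with the (methoxycarbonyl)methyl member the lower.

Run the ethyl member's reaction forwards and the (methoxycarbonyl)methyl member's backwards, on paper: the energy of that exchange is the ethyl member's reaction energy less the (methoxycarbonyl)methyl member's.

The (methoxycarbonyl)methyl member's reaction energy shifts by -6.4 kcal/mol between B3LYP/def2-SVP and B3LYP-D3(BJ)/def2-SVP; the ethyl member's shifts by -6.7 kcal/mol; the difference reads +4.0 kcal/mol at B3LYP/def2-SVP and +3.7 kcal/mol at B3LYP-D3(BJ)/def2-SVP and so changes by 0.3 kcal/mol.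

In this class, where 286 pairs of 353 reactions are counted, by size, reaction energies shift by 6.9 kcal/mol in the median and differences change by 0.7 kcal/mol; eight in ten differences change by no more than 1.4 kcal/mol; for the 188 pairs that can be ranked at B3LYP/def2-SVP, the ranking at B3LYP-D3(BJ)/def2-SVP is the same in 165, reversed in 2 and too close to call in 21; this pair was itself counted.

In the case of one more pair from this class, the difference at B3LYP/def2-SVP is kept as the estimate at B3LYP-D3(BJ)/def2-SVP, with 1.4 kcal/mol either way covering eight cases out of ten; the ranking is kept in 165 of 188 ranked pairs; for a single reaction energy the median shift is 6.9 kcal/mol, two times the difference's 0.7 kcal/mol or more; the 1.4 kcal/mol reflects how the differences scatter, not how accurate either level is.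

The rule, applied to this pair, misses by 0.3 kcal/mol, within the 1.4 kcal/mol allowed; the (methoxycarbonyl)methyl member stays the lower member, at B3LYP/def2-SVP and at B3LYP-D3(BJ)/def2-SVP.

How often such an estimate holds was counted on some computed cases of the class; for further cases it may hold less often.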